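`c1ccc(O/[CH:5]=[CH:4]/[O:2][CH2:8][C:9]#[CH:3])cc1>>c1ccc(O[C@@H:5]([CH:3]=[C:9]=[CH2:8])[CH:4]=[O:2])cc1`

`O=[N+]([O-])c1ccc(/[CH:5]=[CH:4]/[O:2][CH2:8][C:9]#[CH:3])cc1>>O=[N+]([O-])c1ccc([C@H:5]([CH:3]=[C:9]=[CH2:8])[CH:4]=[O:2])cc1`

One class holds both reactions shown: taken from left to right as drawn, either one is a propargyl Claisen-type [3,3]-sigmatropic rearrangement to an allene.

Both reactions share the same chain of six atoms, C5, C4, O2, C8, C9 and C3, and the same bond changes. On the left-hand side of each reaction stands an ether. O2 carries C4 on one side, and C4 is double-bonded to C5. On the other side O2 carries the methylene carbon C8, which is joined to the alkyne carbons C9 and C3, with C3 at the terminal end. On the right-hand side of each stands an aldehyde, with C4 as its carbon and O2 as its oxygen. C4 is bonded to C5, and C5 also carries C3 of an allene made up of C3, C9 and C8, with C8 as the methylene end.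

The right-hand side has a new bond, C5-C3, and O2-C8 is gone. C4-O2 rises to a double bond, and so does C8-C9. C5-C4 drops to a single bond. C9-C3 is drawn triple on the left-hand side and double on the right-hand side.

The one group changed is the group on C5, an atom whose bonds change, and it stays on C5 on both sides. In the phenoxy member, an oxygen joins C5 to a phenyl ring. In the 4-nitrophenyl member, a ring carbon is bonded directly to C5, and the nitro group stands further off, para on that ring.

The structures of reactants and products were optimised once, at B3LYP-D3(BJ)/def2-SVP, and their harmonic frequencies come from that level too; the four reaction energies are computed at B3LYP-D3(BJ)/def2-SVP for the gas phase; both reaction energies are defined alike: the difference between the reactant and the product, each at its lowest located minimum, with the left-hand side subtracted; lower means more negative or less positive, and a lower member is named only where the two differ by more than 1.0 kcal/mol; the conditions behind a free energy are an ideal gas at 1 atm for each molecule, and 298.15 K.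

In electronic energy the reaction energy of the phenoxy member is -25.3 kcal/mol and that of the 4-nitrophenyl member -18.1 kcal/mol; the phenoxy member's reaction energy is the lower of the two, by 7.2 kcal/mol.

Taken in free energy, the reaction energy is -26.4 kcal/mol in the phenoxy member's case and -19.5 kcal/mol in the 4-nitrophenyl member's; the phenoxy member's reaction energy is the lower of the two, by 6.9 kcal/mol.

The 4-nitrophenyl member's reaction energy less the phenoxy member's equals the energy of an exchange on paper, in which the 4-nitrophenyl member's reaction runs forwards and the phenoxy member's backwards.

From electronic energy to free energy, -1.1 kcal/mol is the shift of the phenoxy member's reaction energy and -1.4 kcal/mol that of the 4-nitrophenyl member's; the difference reads +7.2 kcal/mol in electronic energy and +6.9 kcal/mol in free energy and so changes by 0.3 kcal/mol.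

Within the class (79 counted pairs from 54 reactions), a pair's difference changes by a median of 0.9 kcal/mol, against 1.2 kcal/mol for a reaction energy alone, both as sizes; in eight pairs out of ten the change is 1.5 kcal/mol or less; a lower member can be named in electronic energy in 69 pairs: in free energy the same member is lower in 67, the other in none, and the call is too close in 2; this pair was itself counted.

On a further pair from this class, estimate the difference in free energy by the one in electronic energy; eight times out of ten the two lie within 1.5 kcal/mol; in 67 of the 69 ranked pairs the lower member stays the same; for a single reaction energy the median shift is 1.2 kcal/mol, above the difference's 0.9 kcal/mol yet under two times that; what is measured is the change of the kind of energy, not the error of the harmonic treatment.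

Carried over unchanged, this pair's difference would be off by 0.3 kcal/mol, within the 1.5 kcal/mol allowed; the phenoxy member stays the lower member, in electronic energy and in free energy.

How often such an estimate holds was counted on some computed cases of the class; for further cases it may hold less often.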